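A: The step as drawn is `O(C(C)=O)[C@H]([C:9](C(c1c(OC)cc(cc1)OC)=O)=[CH2:7])c1ccc([N+](=O)[O-])cc1.[C:3](C)(C)C>>c1(ccc(cc1)[C@H](OC(C)=O)[C:9]([CH2:7][C:3](C)(C)C)C(=O)c1c(cc(cc1)OC)OC)[N+](=O)[O-]`. C7-C3 has to form, C7-C9 becomes single, and no bond has to break.

B: What sits on those atoms?

A: C3 carries three methyl groups and the unpaired electron. C7 is a methylene carbon. C9 bears the carbonyl group, whose carbon is joined to a ring with two methoxy groups, and also a carbon holding an acetate group and a nitrophenyl ring.

A: As drawn, the step is an attack of a carbon radical at the methylene end of an alkene that bears a carbonyl group.

B: Which carbon carries the unpaired electron in the product?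

A: C9, as drawn, bonded to three carbons.

B: How far apart are C7 and C3 in the transition state, and what length does C7-C9 have there?

A: The transition state shows C7-C3 of length 2.39 Å in the transition state and C7-C9 at 1.35 Å in the transition state.

B: What do these two bonds look like on either side of it?

A: Between the alkene carbons the computation returns C7-C9 at 1.33 Å in the path's first minimum and C7-C9 at 1.49 Å at the product end of the path. The new bond shows a C7-C3 length of 1.56 Å at the end of the path.

B: How high does the barrier lie, then?

A: The scale is gas-phase electronic energy, from the complex of the two partners. The source of both energies and geometries is a neural network potential, OrbMol v2. The addition has a 1.3 kcal/mol barrier. The start is one located arrangement of the partners, in one conformer, which need not be the lowest.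

B: And where does the step finish?

A: It comes out with a -29.8 kcal/mol reaction energy, from the first minimum to the last. The potential mimics ωB97M-V/def2-TZVPD.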